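Let us draw the two lactones side by side, the chloro member `O=[C:3]1[CH2:7][C:1](Cl)=[C:4](c2ccccc2)[CH2:9][O:5]1` and the methoxycarbonyl member `COC(=O)[C:1]1=[C:4](c2ccccc2)[CH2:9][O:5][C:3](=O)[CH2:7]1`. Both are six-membered rings with a double bond between C1 and C4. C4 carries a phenyl group in both, and C1 carries the one group we have changed: chlorine in the first, an ester group in the second. Two methylene carbons flank that double bond: C7 on the C1 side, attached to the carbonyl carbon C3, and C9 on the C4 side, attached to the ring oxygen O5. The bonds that must break are C7-C3 and C9-O5, and C3 leaves with O5 as carbon dioxide. C7-C1 rises to a double bond, C4-C9 rises to a double bond, O5-C3 rises to a double bond, and C1-C4 drops to a single bond. So the changed group sits directly on an atom whose bonds change, one bond away from C7, an end of a breaking bond.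

From the structures alone, the forecaster reasoned that the ester would make the difference. It expected the ester to be conjugated with one alkene in the reactant and with a growing diene in the transition state. It argued that this delocalization would already be felt at the transition state. It reasoned that chlorine would offer almost nothing of this kind. The phenyl group and the ring oxygen were expected to behave alike in the two members and cancel. The forecaster concluded that the methoxycarbonyl member should have the smaller barrier, and it guessed a definite size for the gap.

What follows is electronic energy at ωB97M-V/def2-TZVP on geometries from B3LYP-D3(BJ)/def2-SVP in the gas phase wherever nothing else is named, with each barrier counted from the reactant at its lowest located minimum. On the order of the two members: the blind forecast that the methoxycarbonyl member would have the lower barrier does not hold: the barrier in electronic energy above the reactant at its lowest located minimum at ωB97M-V/def2-TZVP//B3LYP-D3(BJ)/def2-SVP in the gas phase for the methoxycarbonyl member, 49.4 kcal/mol, is higher than that for the chloro member, 45.6 kcal/mol. The blind forecast of 2.0 kcal/mol for the gap by which the methoxycarbonyl member would lie below the other, both barriers taken in electronic energy above the reactant at its lowest located minimum at ωB97M-V/def2-TZVP//B3LYP-D3(BJ)/def2-SVP in the gas phase, came out 5.8 kcal/mol too large. From one member to the other, the barrier in electronic energy above the reactant at its lowest located minimum at ωB97M-V/def2-TZVP//B3LYP-D3(BJ)/def2-SVP in the gas phase of the chloro member lies 3.8 kcal/mol below that of the methoxycarbonyl member.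

Now we look at each transition state in turn. Bond orders are Wiberg bond orders in the IAO basis and charges are IAO charges, at B3LYP-D3(BJ)/def2-SVP. The changed group stands on C1, and C7 is the carbon bonded to it. We take C7-C3 and then C9-O5 in each member. At the transition state of the chloro member, C9-O5 is further along than C7-C3. Turning to the ester, at the transition state of the methoxycarbonyl member, C7-C3 is less advanced than C9-O5. Now we set the two members side by side on those distances and on the charges at C9 and C3: the two members are about the same in the C7-C3 distance, the C9-O5 distance, the charge on C9 and the charge on C3, all at the transition state.

The charge on C7, the carbon bonded to C1, is the next thing to read: the charge on C7 at the transition state of the methoxycarbonyl member, -0.30 e, is more positive than that at the transition state of the chloro member, -0.33 e. On O5 we find -0.44 e on O5 at the transition state of the chloro member, beside -0.42 e on O5 at the transition state of the methoxycarbonyl member. Where along the path do these saddle points stand? The transition state is central in both members.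

And where does the step end? It ends at carbon dioxide and a diene: `C=C(Cl)C(=C)c1ccccc1` from the chloro member, `C=C(C(=C)c1ccccc1)C(=O)OC` from the methoxycarbonyl member. The reaction energy in electronic energy between the separate, relaxed molecules of the two sides at ωB97M-V/def2-TZVP//B3LYP-D3(BJ)/def2-SVP in the gas phase for the methoxycarbonyl member, 2.2 kcal/mol, and that for the chloro member, 2.2 kcal/mol, are about the same. Last on the board, the barrier in electronic energy above the reactant at its lowest located minimum at B3LYP-D3(BJ)/def2-SVP in the gas phase for the chloro member, 40.3 kcal/mol, is lower than that for the methoxycarbonyl member, 43.8 kcal/mol.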